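`O=[S:6]1(=O)[CH2:5][CH:2]=[CH:1][C@@H:7]1C1CCC1`

C5-S6 and C7-S6 break, and S6 leaves with its two oxygens as `O=[S:6]=O`. C5-C2 rises to a double bond, C1-C7 rises to a double bond, and C2-C1 drops to a single bond, which gives `[CH2:5]=[CH:2]/[CH:1]=[CH:7]/C1CCC1`. The start is `O=[S:6]1(=O)[CH2:5][CH:2]=[CH:1][C@@H:7]1C1CCC1`, a five-membered ring of S6, C5, C2, C1 and C7 with a cyclobutyl group on C7.

Note to self on what each number stands on: the saddle point and the minima on both sides were optimised at B3LYP-D3(BJ)/def2-SVP, and every other level here is a single point on those structures. Open questions: how high is the saddle point above the reactant, what is the reaction energy, and how far do these numbers differ from level to level?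

Convention for these notes: what follows is electronic energy at B3LYP-D3(BJ)/def2-SVP in the gas phase wherever nothing else is named, with each barrier counted from the reactant at its lowest located minimum. For this loss of the sulfur unit, the calculation gives a 17.9 kcal/mol barrier in electronic energy above the reactant at its lowest located minimum at B3LYP-D3(BJ)/def2-SVP in the gas phase. The same optimised minima carry an 8.4 kcal/mol reaction energy in electronic energy between the separate, relaxed molecules of the two sides at B3LYP-D3(BJ)/def2-SVP in the gas phase.

Next stop: the same functional name with another basis set. How high is the saddle point now? On those geometries the step has a 23.5 kcal/mol barrier in electronic energy above the reactant at its lowest located minimum at B3LYP-D3(BJ)/def2-TZVP//B3LYP-D3(BJ)/def2-SVP in the gas phase. For the two sides of the step, the entry is an 11.7 kcal/mol reaction energy in electronic energy between the separate, relaxed molecules of the two sides at B3LYP-D3(BJ)/def2-TZVP//B3LYP-D3(BJ)/def2-SVP in the gas phase. Written as a shift, going from B3LYP-D3(BJ)/def2-SVP to B3LYP-D3(BJ)/def2-TZVP//B3LYP-D3(BJ)/def2-SVP, in electronic energy in the gas phase, raises the barrier, counted from the reactant at its lowest located minimum, by 5.6 kcal/mol.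

Now another functional name, with three basis sets to go through one by one. Taking the first of them, the step has a 28.8 kcal/mol barrier in electronic energy above the reactant at its lowest located minimum at M06-2X/6-31G(d)//B3LYP-D3(BJ)/def2-SVP in the gas phase, and its two sides are separated by a 16.2 kcal/mol reaction energy in electronic energy between the separate, relaxed molecules of the two sides at M06-2X/6-31G(d)//B3LYP-D3(BJ)/def2-SVP in the gas phase. As a shift, going from B3LYP-D3(BJ)/def2-SVP to M06-2X/6-31G(d)//B3LYP-D3(BJ)/def2-SVP, in electronic energy in the gas phase, raises the barrier, counted from the reactant at its lowest located minimum, by 10.9 kcal/mol.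

Then the second basis set. Here the saddle point stands at a 27.3 kcal/mol barrier in electronic energy above the reactant at its lowest located minimum at M06-2X/6-311+G(d,p)//B3LYP-D3(BJ)/def2-SVP in the gas phase, and the step carries a 14.2 kcal/mol reaction energy in electronic energy between the separate, relaxed molecules of the two sides at M06-2X/6-311+G(d,p)//B3LYP-D3(BJ)/def2-SVP in the gas phase. For the record, going from B3LYP-D3(BJ)/def2-SVP to M06-2X/6-311+G(d,p)//B3LYP-D3(BJ)/def2-SVP, in electronic energy in the gas phase, raises the barrier, counted from the reactant at its lowest located minimum, by 9.4 kcal/mol.

Third in this group comes the last basis set. On those geometries the step has a 30.4 kcal/mol barrier in electronic energy above the reactant at its lowest located minimum at M06-2X/def2-TZVP//B3LYP-D3(BJ)/def2-SVP in the gas phase, alongside a 16.4 kcal/mol reaction energy in electronic energy between the separate, relaxed molecules of the two sides at M06-2X/def2-TZVP//B3LYP-D3(BJ)/def2-SVP in the gas phase. Against the geometry's own level, going from B3LYP-D3(BJ)/def2-SVP to M06-2X/def2-TZVP//B3LYP-D3(BJ)/def2-SVP, in electronic energy in the gas phase, raises the barrier, counted from the reactant at its lowest located minimum, by 12.5 kcal/mol.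

Last on my list is a third functional name. On the same geometries the step comes out with a 31.4 kcal/mol barrier in electronic energy above the reactant at its lowest located minimum at PBE0-D3(BJ)/def2-TZVP//B3LYP-D3(BJ)/def2-SVP in the gas phase, and its two sides with a 23.5 kcal/mol reaction energy in electronic energy between the separate, relaxed molecules of the two sides at PBE0-D3(BJ)/def2-TZVP//B3LYP-D3(BJ)/def2-SVP in the gas phase. The final shift to write down: going from B3LYP-D3(BJ)/def2-SVP to PBE0-D3(BJ)/def2-TZVP//B3LYP-D3(BJ)/def2-SVP, in electronic energy in the gas phase, raises the barrier, counted from the reactant at its lowest located minimum, by 13.5 kcal/mol.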